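Start with what sits on the reacting atoms as drawn: `C/[C:5](c1cccc([N+](=O)[O-])c1)=[S+:9]\[O-:8].FC(F)(F)[C:2]#[CH:4]>>C[C@:5]1(c2cccc([N+](=O)[O-])c2)[S:9][O:8][CH:4]=[C:2]1C(F)(F)F`. As drawn, from left to right, this step is a 1,3-dipolar cycloaddition of a sulfine (a thiocarbonyl oxide) to an alkyne. This sulfine has two forms, and this step starts from the one with the larger group on carbon across from the oxygen; its barrier and reaction energy count from that form alone. On the sulfine side, C5 carries a methyl group and a benzene ring, and that ring has a nitro group meta to C5. C5 is double-bonded to S9, which has a formal plus charge, and S9 holds O8, which has a formal minus charge. The alkyne is terminal: C4 carries one hydrogen, C2 carries the trifluoromethyl group, and a triple bond joins the two. Two bonds form. C5-C2 joins the sulfine carbon to the alkyne carbon that has the trifluoromethyl group on it, and O8-C4 joins the oxygen to the alkyne carbon that has the hydrogen on it. C5-S9 drops to a single bond, and C2-C4 drops to a double bond. The formal charges on S9 and O8 are gone in the product. That product has a five-membered ring, running from C5 through S9, O8, C4 and C2 and back to C5. C5 now bears four different groups: the methyl group, the nitrophenyl ring, S9 and C2. The product is drawn as one mirror form at that centre. Every barrier is taken from the separated molecules; the geometries are those optimised in the gas phase, and a solvent model enters by single-point energies on them; the barriers told here are electronic energies, all at B3LYP-D3(BJ)/def2-SVP. This step's barrier stands at 6.7 kcal/mol in the gas phase and at 8.5 kcal/mol in a conductor-like polarizable continuum model of toluene: the change of medium shifts the barrier by +1.8 kcal/mol. With 695 steps of this class counted, eight of ten shifts lie from +0.9 kcal/mol to +2.3 kcal/mol, around a median of +1.7 kcal/mol; this step is one of the counted; it lies within that span. For a further step that belongs to this class, the class's rule gives that step's barrier in the conductor-like model of toluene as the one in the gas phase plus 1.7 kcal/mol, plus or minus 0.8 kcal/mol (so far does the span reach from its median); no error of a continuum model is in that margin, only the spread of the shift. For the step at hand, 6.7 kcal/mol plus 1.7 kcal/mol gives 8.4 kcal/mol, beside 8.5 kcal/mol computed in the conductor-like model of toluene, and that leaves 0.1 kcal/mol, inside the margin; had nothing been added, 1.8 kcal/mol would lie between the two. A basis as small as def2-SVP describes oxidised sulfur poorly. This step's gas-phase barrier is better taken from ωB97M-V/def2-TZVP, which on the same geometries gives 17.3 kcal/mol.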